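`[N-:2]=[N+:5]=[O:6].CC(C)(C)[CH:4]=[CH2:3]>>CC(C)(C)[C@H:4]1[O:6][N:5]=[N:2][CH2:3]1`

`[N-:2]=[N+:5]=[O:6].CC(C)C[CH:4]=[CH2:3]>>CC(C)C[C@H:4]1[O:6][N:5]=[N:2][CH2:3]1`

The pair shown is made of two reactions of a single class: each time, from left to right as drawn, a 1,3-dipolar cycloaddition of nitrous oxide to an alkene.

The single change from the tert-butyl member to the isobutyl member is the group on C4: a tert-butyl group in one, an isobutyl group in the other. The left-hand side of each reaction holds two separate molecules: nitrous oxide, a chain of N2, N5 and O6, and an alkene with a double bond between C4 and C3. The right-hand side holds one molecule, with a ring of five atoms: O6, N5, N2, C3 and C4. Two new bonds appear there, O6-C4 and N2-C3. C4-C3 drops to a single bond, and so does O6-N5. The formal charges on N2 and N5 are gone. The changed group sits directly on an atom whose bonds change: on an alkene carbon on the left-hand side, and on the ring carbon bonded to O6 on the right-hand side.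

Either member's reaction energy is a difference between the separate, relaxed molecules of the two sides: right-hand side less left-hand side; at neither level is a structure relaxed again: reactants and products stand as optimised at B3LYP-D3(BJ)/def2-SVP; reaction energies are ranked with their signs, the more negative being the lower, and not ranked at 1.0 kcal/mol or less apart; the reaction energies compared are electronic ones, for the gas phase. The tert-butyl member has a reaction energy of -12.9 kcal/mol at M06-2X/def2-TZVP, the isobutyl member one of -11.7 kcal/mol; the tert-butyl member's reaction energy is the lower of the two, by 1.2 kcal/mol. At ωB97M-V/def2-TZVP, -14.7 kcal/mol is computed as the reaction energy of the tert-butyl member, -13.5 kcal/mol as that of the isobutyl member, so that the tert-butyl member lies 1.2 kcal/mol lower. Subtracting the tert-butyl member's reaction energy from the isobutyl member's gives the energy of a formal exchange: the isobutyl member's reaction forwards, the tert-butyl member's backwards. On going from M06-2X/def2-TZVP to ωB97M-V/def2-TZVP the reaction energy of the tert-butyl member shifts by -1.8 kcal/mol, the one of the isobutyl member by -1.8 kcal/mol: the difference stays at +1.2 kcal/mol, the same to the tenth. The count for this class covers 245 pairs built from 216 reactions: the median shift of a reaction energy is 2.2 kcal/mol in size, the median change of a difference 0.2 kcal/mol; eight in ten differences change by 0.5 kcal/mol or less; 173 pairs can be ranked at M06-2X/def2-TZVP, and at ωB97M-V/def2-TZVP the ranking is unchanged in 167, reversed in none and lost, as too close, in 6; the pairs counted for the class include this pair. Looking ahead to the next pair of this class, no correction is applied: the difference at M06-2X/def2-TZVP is taken over at ωB97M-V/def2-TZVP, and eight times out of ten that misses by 0.5 kcal/mol or less; the lower member stays the lower in 167 of 173 pairs that can be ranked; one reaction energy alone shifts by 2.2 kcal/mol in the median, at least double the 0.2 kcal/mol of a difference; the accuracy of either level is not what these counts test. In this pair the difference is the same to the tenth at both settings, within the rule's 0.5 kcal/mol; the ranking is the same both times: the tert-butyl member lies lower at M06-2X/def2-TZVP and at ωB97M-V/def2-TZVP.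

How often such an estimate holds was counted on some computed cases of the class; for further cases it may hold less often.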